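What barrier does the step `C=C1C(=O)O[C@@H]2[C@@H]([OH:2])[C@]3(C)CC[C@H]3[C@](C)(OC)CC[C@@H]12.CN(C)c1cc[n+:5]([C:8](C)=O)cc1.CC(=O)[O-:6]>>C=C1C(=O)O[C@@H]2[C@@H]([O:2][C:8](C)=O)[C@]3(C)CC[C@H]3[C@](C)(OC)CC[C@@H]12.CC(=O)[OH:6].CN(C)c1cc[n:5]cc1` have, and what do the changing bonds look like at the saddle point?

The forecaster pictured one event in which O2 would attack C8, H2 would move to O6 and the neutral pyridine would leave. The forecaster was given the drawings, the bonds that change, the method and what was asked, and no number. The forecaster expected a tightly bound ion pair in the gas phase, and it reasoned that this stabilised arrangement would cost some barrier. The forecaster judged the acetyl pyridinium a very strong acylating agent with an excellent neutral leaving group. It expected the dimethylamino group to temper that strength somewhat. The forecaster also expected a slight rise in the barrier from the quaternary cyclobutane carbon and the lactone ring beside the alcohol carbon. The forecaster concluded with one figure for the barrier.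

For the transition state, the forecaster expected the addition of oxygen to the carbonyl to govern the picture. It reasoned that the pyridine would leave easily once the oxygen had lost its proton. The forecaster expected C8-N5 to be clearly stretched but not fully broken. The forecaster reasoned that acetate would be a strong base in the gas phase. It argued that the developing alkoxide would need to shed its proton early. The forecaster expected the proton to be largely transferred to O6 at the saddle point.

The step is an acyl transfer from an acyl pyridinium ion to an alcohol, with a carboxylate taking the proton.

The origin of energies and geometries is the neural network potential OrbMol v2. The potential stands in for ωB97M-V/def2-TZVPD. Electronic energies were corrected by a small network trained on related steps at the potential's target DFT level.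

The zero is the minimum on the reactant side, with gas-phase electronic energy; at the start of the path the molecules form one complex.

The height of the step comes now. The computation shows an activation barrier of 11.2 kcal/mol. The blind forecast of 13.0 kcal/mol for the barrier ended up 1.8 kcal/mol too high. For the step as a whole, the energy balance is an energy change of -11.6 kcal/mol between the two end minima, where the products stay together as one complex. A single conformer and arrangement of the partners was followed, and a lower one may exist.

The geometry comes next, one bond at a time. The bond orders are of Wiberg's kind, from GFN2-xTB.

O2-C8 forms between the alcohol oxygen and the acetyl carbon. The optimised structure shows O2-C8 of length 2.04 Å at the saddle point and a bond order of 0.27 for O2-C8. The same bond shows an O2-C8 distance of 1.37 Å at the end of the path.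

In the substrate, O2 bears H2, and O2-H2 breaks. The optimised structures show an O2-H2 length of 0.99 Å in the path's first minimum and O2-H2 at 1.20 Å at the saddle point. Beside that second length stands a bond order of 0.41 for O2-H2.

H2-O6 forms on the acetate oxygen. The computed geometry has H2-O6 at 0.98 Å at the product end of the path. The calculation then has a bond order of 0.42 for H2-O6 at the saddle point and H2-O6 at 1.21 Å in the transition state. The forecast of 1.10 Å for H2-O6 ended up 0.11 Å too short.

There remains C8-N5, which joins the acetyl carbon to the ring nitrogen of the pyridinium and breaks in this step. The calculation assigns a bond order of 0.82 for C8-N5. Computed lengths are C8-N5 at 1.46 Å at the path's reactant end and C8-N5 at 1.53 Å in the transition state. The forecast of 1.75 Å for C8-N5 came out 0.22 Å too long. Zero-point energy is missing from the electronic energies, while a hydrogen moves in this step. The path ends with the pyridine off the carbon, and a shallow adduct in between cannot be ruled out at the reference level.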